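Groups at the reacting atoms come first, straight off the structures: `C[C:3]#[N+:7][CH2-:4].C/[CH:8]=[CH:2]/C=O>>C[C:3]1=[N:7][CH2:4][C@@H:8](C)[C@@H:2]1C=O`. The step drawn here, read from left to right, is a 1,3-dipolar cycloaddition of a nitrile ylide to an alkene.

On the ylide, C3 carries a methyl group and no hydrogen, and it is triply bonded to N7, which bears the formal plus charge. N7 is also bonded to C4, a methylene end with the formal minus charge and two hydrogens. The three atoms of the ylide that matter here therefore run C3, N7, C4, with N7 in the middle.

On the alkene, C8 bears a methyl group and one hydrogen, and C2 bears a formyl group and one hydrogen. C2-C8 is the double bond, and the methyl and formyl groups are drawn trans across it. The formyl group is conjugated to that double bond as drawn, and its carbon and oxygen carry no labels: it comes through the step unchanged in the drawing.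

Two bonds form. C3-C2 joins the methyl-bearing end of the ylide to the formyl-bearing alkene carbon. C4-C8 joins the methylene end to the methyl-bearing alkene carbon. C2-C8 drops to a single bond.

The product, `C[C:3]1=[N:7][CH2:4][C@@H:8](C)[C@@H:2]1C=O`, has a new five-membered ring made of C3, N7, C4, C8 and C2. The triple bond of the ylide appears in it as a carbon-nitrogen double bond, the two formal charges are gone, and C8 and C2 are now stereocentres.

Both barriers are electronic energies in the gas phase, counted from the complex of the two partners, on geometries from B3LYP-D3(BJ)/def2-SVP. Counted from the separated molecules this step's barrier at M06-2X/def2-TZVP is 0.8 kcal/mol: the two first bind to a complex 3.9 kcal/mol below them, and it is from that complex that the climb to the saddle point starts; so the barriers here count from it. +0.9 kcal/mol: by so much this step's barrier moves from M06-2X/def2-TZVP, 4.7 kcal/mol, to ωB97M-V/def2-TZVP, 5.6 kcal/mol. Its class, 193 steps computed alike, has a median of 0.0 kcal/mol for that change, with eight of ten from -0.3 kcal/mol to +0.5 kcal/mol: this step lies over the upper end of that span. A small median move, 0.0 kcal/mol: what counts on a next step of this class computed alike is the allowance, 0.5 kcal/mol around the barrier at M06-2X/def2-TZVP with the median added: it held in eight of ten or more of these steps. For this step the sum did not come within the allowance: 4.7 kcal/mol, 0.9 kcal/mol from its barrier at ωB97M-V/def2-TZVP; taken as it is, the barrier at M06-2X/def2-TZVP misses that at ωB97M-V/def2-TZVP by 0.9 kcal/mol; this step is one of the 193 steps counted.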